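What can be trusted before any number appears? Only the drawing. In `CC[N:1]=[N+:4]=[N-:7]` the ethyl group sits on N1, N4 stands in the middle of the chain, and N7 is the terminal nitrogen. In `Fc1ccccc1[C:6]#[CH:5]` C6 carries the ortho-fluorophenyl group, with the fluorine on the ring carbon next to the one joined to C6, while C5 carries only hydrogen. Each end of the azide has to find a carbon, and that can happen in two ways.

One pairing is drawn as `CC[N:1]=[N+:4]=[N-:7].Fc1ccccc1[C:6]#[CH:5]>>CC[n:1]1[n:4][n:7][c:6](-c2ccccc2F)[cH:5]1`. Here N1-C5 forms and N7-C6 forms. In its product, `CC[n:1]1[cH:5][c:6](-c2ccccc2F)[n:7][n:4]1`, C5 stands between the nitrogen with the ethyl group and the carbon with the aryl group. The rival pairing is drawn as `CC[N:1]=[N+:4]=[N-:7].Fc1ccccc1[C:6]#[CH:5]>>CC[n:1]1[n:4][n:7][cH:5][c:6]1-c1ccccc1F`. Here N1-C6 forms and N7-C5 forms. In its product, `CC[n:1]1[n:4][n:7][cH:5][c:6]1-c1ccccc1F`, the ethyl group and the aryl group stand on neighbouring ring atoms, N1 and C6.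

What could one foresee from these structures alone? The forecaster reasoned, probably wrongly, that the aryl group would make C6 the better acceptor end of the alkyne; in an aryl alkyne that end is usually the terminal carbon, here C5. It mistook N7 for the nucleophilic end, which in an azide is the substituted nitrogen, here N1, and reasoned from these premises that pairing N7 with C6 would give the better electronic match. The forecaster argued that pairing N1 with C6 would also bring the ethyl group into contact with the aryl ring. The forecaster thought that the ortho fluorine would add to that contact. The forecaster expected that the two barriers would stay near each other, and that the path forming N1-C5 and N7-C6 would have the lower one. It guessed a size for that gap.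

The setting, unless another is named: electronic energy, ωB97M-V/def2-TZVP//B3LYP-D3(BJ)/def2-SVP, the gas phase, with a barrier measured from the separated molecules. Take the order of the two paths. The blind forecast that the substituted carbon at terminal nitrogen path would have the lower barrier does not hold: the barrier in electronic energy above the separated molecules at ωB97M-V/def2-TZVP//B3LYP-D3(BJ)/def2-SVP in the gas phase on the substituted carbon at substituted nitrogen path, 18.2 kcal/mol, is lower than that on the substituted carbon at terminal nitrogen path, 19.7 kcal/mol. As for the size of the gap, the blind forecast of 1.2 kcal/mol for the gap by which the substituted carbon at terminal nitrogen path would lie below the other, both barriers taken in electronic energy above the separated molecules at ωB97M-V/def2-TZVP//B3LYP-D3(BJ)/def2-SVP in the gas phase, came out 2.7 kcal/mol too large.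

What exactly does the calculation put between the two saddle points? The barrier in electronic energy above the separated molecules at ωB97M-V/def2-TZVP//B3LYP-D3(BJ)/def2-SVP in the gas phase of the substituted carbon at terminal nitrogen path lies 1.5 kcal/mol above that of the substituted carbon at substituted nitrogen path. The substituted carbon at substituted nitrogen path is favoured over the substituted carbon at terminal nitrogen path, of the paths computed.

A gap alone describes no structure, and a sceptic will want to see what stands behind it. On each path the reacting atoms form a ring of five atoms at the transition state. Bond orders are Wiberg bond orders in the IAO basis and charges are IAO charges, at B3LYP-D3(BJ)/def2-SVP. How far along the path do these two saddle points stand? The transition state is early in both paths. And how far has each new bond come? N1-C5 stands at 26% of its change in bond order at the transition state of the substituted carbon at terminal nitrogen path, and N7-C6 stands at 19% of its change in bond order. On the rival path, N1-C6 stands at 19% of its change in bond order at the transition state of the substituted carbon at substituted nitrogen path, and N7-C5 stands at 24% of its change in bond order.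

Do the charges tell the two saddle points apart? Start with the azide ends. The two paths are about the same in the charge on N1 and the charge on N7, all at the transition state. That leaves the two alkyne carbons to ask about. The calculation shows C5 with a charge of -0.18 e at the transition state of the substituted carbon at terminal nitrogen path, beside C6 with a charge of -0.05 e. The rival path has C5 with a charge of -0.20 e at the transition state of the substituted carbon at substituted nitrogen path, beside C6 with a charge of -0.02 e.

What about the far end of each path, where the two different rings stand finished? The reaction energy in electronic energy between the separate, relaxed molecules of the two sides at ωB97M-V/def2-TZVP//B3LYP-D3(BJ)/def2-SVP in the gas phase on the substituted carbon at substituted nitrogen path, -75.5 kcal/mol, is higher than that on the substituted carbon at terminal nitrogen path, -78.1 kcal/mol.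

One check remains, for a careful reader will ask whether the order of the barriers belongs to a single functional. The level used for the geometries has barriers of its own. The barrier in electronic energy above the separated molecules at B3LYP-D3(BJ)/def2-SVP in the gas phase on the substituted carbon at substituted nitrogen path, 11.9 kcal/mol, is lower than that on the substituted carbon at terminal nitrogen path, 14.5 kcal/mol.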